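`C=C1O[C:9]2(O)[CH2:2][C:4]12[OH:1]>>C=C1O[C:9](O)([OH:1])[C:4]1=[CH2:2]`

As drawn, a cyclopropane is fused to a four-membered ring that holds one oxygen and bears an outside methylene group; both carbons of the fusion bond carry a hydroxyl group. The hydroxyl group of one fusion carbon migrates to the other while the cyclopropane opens: C9-O1 forms, C9-C2 breaks, C4-O1 breaks. Which has come furthest at the transition state: the bond from the ring methylene of the cyclopropane to the carbon next to the ring oxygen, or either carbon-oxygen bond of the migrating hydroxyl group?

Reactant end of the path, transition state, product end: in that order, the Wiberg orders (IAO basis, at B3LYP-D3(BJ)/def2-SVP) of the bonds that change: C9-O1 0.03, 0.17, 0.99; C9-C2 0.96, 0.11, 0.01; C4-O1 1.03, 0.48, 0.04; C4-C2 0.91, 1.41, 1.89.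

C9-C2 is the cyclopropane edge that joins the methylene carbon to the carbon bearing the ring oxygen, and C9-O1 is the bond that makes that same carbon a carbon with three oxygens. In the calculation, of the bonds that form or break, C9-C2, which breaks, has come furthest at the transition state, 89% of its change in bond order, and C9-O1, which forms, least, 14%.

Atom by atom, the IAO charge, at B3LYP-D3(BJ)/def2-SVP, in e at the reactant end of the path, the transition state, the product end: C9 0.39, 0.54, 0.57; C2 -0.33, -0.52, -0.28; C4 0.16, 0.11, -0.04; O1 -0.49, -0.68, -0.51.

C2 is the methylene carbon of the cyclopropane, which the product shows as the end of a second outside double bond, and O1 is the oxygen of the migrating hydroxyl group. For these two atoms the computed picture is that at the transition state C2 is more negative than at the reactant end of the path, by 0.19 e, and than at the product end, by 0.24 e; at the transition state O1 is more negative than at the reactant end of the path, by 0.19 e, and than at the product end, by 0.17 e. Going from the reactant end up to the transition state, among the labelled atoms O1 and C2 have become more negative on the way to the transition state, by 0.19 e and 0.19 e, more than any other. C9 sits between the ring oxygen and its own hydroxyl group, and the largest shift toward positive charge among the labelled atoms on the way to the transition state is C9's: 0.15 e.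

Added up over the changing bonds that end at one atom, the Wiberg orders at the reactant end of the path, at the transition state and at the product end come to: C2 (C9-C2 and C4-C2): 1.87, 1.52, 1.90, lowest at the transition state; O1 (C9-O1 and C4-O1): 1.06, 0.65, 1.03, lowest at the transition state; C9 (C9-O1 and C9-C2): 0.99, 0.28, 1.00, lowest at the transition state.

Of every 100 labelled atoms, in the steps computed for this set as this one was, that have two or more changing bonds and are more negative at the transition state than at either end of the path, the sum of these bonds' orders is lowest at the transition state, by 0.10 or more against both ends, in 95, neither lowest nor highest by that much in 5, and highest in 0; C2 is one of the 95 with the lowest sum at the transition state; O1 is one of the 95 with the lowest sum at the transition state.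

For this four-atom ring of C9, C2, C4 and O1 at the transition state, the calculation gives a barrier in electronic energy above the minimum at the reactant end of the path at ωB97M-V/def2-TZVP//B3LYP-D3(BJ)/def2-SVP in the gas phase that comes to 55.0 kcal/mol.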